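For the step `C[SiH:8](C)[O:5]/[CH:1]=[CH:4]\[C:2](c1c(F)c(F)c(F)c(F)c1F)=[O:9]>>C[SiH:8](C)[O:9]/[C:2](c1c(F)c(F)c(F)c(F)c1F)=[CH:4]\[CH:1]=[O:5]`, which bonds change between which atoms, and how high is the barrier? The silicon atom Si8 sits on O5 and carries two methyl groups and one hydrogen. O5 sits on C1, which bears one hydrogen, and C1 is double-bonded to C4, which also bears one hydrogen. C4 is joined to the carbonyl carbon C2, and C2 carries the carbonyl oxygen O9 and a pentafluorophenyl ring, a six-membered carbon ring with a fluorine atom on each of five positions. The step drawn here, read from left to right, is a 1,5-shift of a silyl group between the two oxygens of a silyl enol ether of a 1,3-dicarbonyl compound.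

The chain O5, C1, C4, C2, O9 is open in the reactant, and as drawn O5 and C2 stand on the same side of the double bond between C1 and C4. Si8 is bonded to O5 at one end of this chain, and O9 at the other end bears no silicon. At silicon, O5-Si8 breaks and O9-Si8 forms, while the two methyl groups and the hydrogen stay on Si8. Along the chain, C2-C4 rises to a double bond and C1-O5 rises to a double bond. O9-C2 drops to a single bond, and C4-C1 drops to a single bond. The fluorinated ring stays on C2 throughout. In the product `C[SiH:8](C)[O:9]/[C:2](=[CH:4]\[CH:1]=[O:5])c1c(F)c(F)c(F)c(F)c1F`, C1 is an aldehyde carbon bearing O5 and its hydrogen, and C2 bears the silylated oxygen O9 and the fluorinated ring, with O9 and C1 on the same side of the new double bond between C2 and C4.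

The geometries come from B3LYP-D3(BJ)/def2-SVP; the barriers, electronic energies in the gas phase, count from the reactant at its lowest located minimum. Between B3LYP-D3(BJ)/def2-SVP and B3LYP-D3(BJ)/def2-TZVP this step's barrier moves by +1.3 kcal/mol: from 9.0 kcal/mol to 10.3 kcal/mol. That move has a median of +0.8 kcal/mol in its class (49 steps computed alike) and runs from +0.2 kcal/mol to +1.5 kcal/mol in eight of ten: this step lies inside that span. The barrier at B3LYP-D3(BJ)/def2-SVP with the class's median added came within 0.7 kcal/mol of the barrier at B3LYP-D3(BJ)/def2-TZVP in eight of ten or more of these steps: allow for as much on a next step of the class. Held against this step: the sum, 9.8 kcal/mol, lies 0.5 kcal/mol from the barrier at B3LYP-D3(BJ)/def2-TZVP, 10.3 kcal/mol: inside the allowance.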